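What is the barrier of this step, and how does its value change with the way it is counted?

The step as drawn is `[N-:6]=[N+:9]=[O:8].c1ccc([C:5]#[CH:1])nc1>>c1ccc(-[c:5]2[o:8][n:9][n:6][cH:1]2)nc1`. On the alkyne, C5 bears the pyridine ring, joined through the ring carbon next to the ring nitrogen, while C1 bears only hydrogen. In nitrous oxide, O8 and N6 are the two ends of the chain, N9 is the central atom with the formal positive charge, and N6 has the formal negative charge. Two bonds form, O8-C5 and N6-C1, and a five-membered ring closes. As drawn, from left to right, this step is a 1,3-dipolar cycloaddition of nitrous oxide to an alkyne.

From the structures one would expect nitrous oxide to be a reluctant dipole. The forecaster reasoned that its linear chain would have to bend considerably on the way to the transition state. It thought that the lost delocalization would be costly. The pyridine ring on C5 should help only moderately by drawing electron density out of the triple bond. The forecaster judged that the costs would outweigh this help. For the energy of the whole step, the forecaster reasoned that trading two pi bonds for two sigma bonds would make the step run downhill. It argued that a weak nitrogen-oxygen bond and a weakly delocalized ring would take back part of that gain. It expected a step of moderate exothermicity.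

For the numbers, unless something else is named, barriers are counted from the separated molecules and given in electronic energy, in the gas phase, at ωB97M-V/def2-TZVP//B3LYP-D3(BJ)/def2-SVP. The calculation gives a 28.5 kcal/mol barrier in electronic energy above the separated molecules at ωB97M-V/def2-TZVP//B3LYP-D3(BJ)/def2-SVP in the gas phase. The blind forecast of 27.0 kcal/mol for the barrier in electronic energy above the separated molecules at ωB97M-V/def2-TZVP//B3LYP-D3(BJ)/def2-SVP in the gas phase came out 1.5 kcal/mol too low, which counts as a hit.

The count can also start from the complex that the two partners form. That zero yields a 31.0 kcal/mol barrier in electronic energy above the complex of the two partners at ωB97M-V/def2-TZVP//B3LYP-D3(BJ)/def2-SVP in the gas phase. The gap between the two zeros can also be read at the level of the geometries. Counted from the complex of the two partners the barrier in electronic energy at B3LYP-D3(BJ)/def2-SVP in the gas phase is 3.9 kcal/mol higher than counted from the separated molecules. Keep basis-set superposition in mind: with a double-zeta basis, partners that sit close use each other's basis functions, so the complex and the saddle point both come out a few kcal/mol too low relative to the separated molecules.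

The next question is the level of theory, with the geometries kept fixed. With the saddle point and the minima on both sides kept as optimised at B3LYP-D3(BJ)/def2-SVP, the barrier in electronic energy above the separated molecules in the gas phase comes to 22.9 kcal/mol at B3LYP-D3(BJ)/def2-SVP, 28.7 kcal/mol at M06-2X/6-311+G(d,p), 31.3 kcal/mol at ωB97X-D/def2-TZVP and 28.5 kcal/mol at ωB97M-V/def2-TZVP. Each of these can be set against the level of the geometries. From B3LYP-D3(BJ)/def2-SVP to M06-2X/6-311+G(d,p)//B3LYP-D3(BJ)/def2-SVP the barrier, counted from the separated molecules, rises by 5.8 kcal/mol; both barriers are in electronic energy in the gas phase. In the same comparison, from B3LYP-D3(BJ)/def2-SVP to ωB97X-D/def2-TZVP//B3LYP-D3(BJ)/def2-SVP the barrier, counted from the separated molecules, rises by 8.4 kcal/mol; both barriers are in electronic energy in the gas phase.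

What remains is where the step leads. The step shows a -46.5 kcal/mol reaction energy in electronic energy between the minima at the two ends of the path at ωB97M-V/def2-TZVP//B3LYP-D3(BJ)/def2-SVP in the gas phase. The geometry optimisation itself has a -45.0 kcal/mol reaction energy in electronic energy between the minima at the two ends of the path at B3LYP-D3(BJ)/def2-SVP in the gas phase. The calculation adds a -48.9 kcal/mol reaction energy in electronic energy between the separate, relaxed molecules of the two sides at ωB97M-V/def2-TZVP//B3LYP-D3(BJ)/def2-SVP in the gas phase. As for the energy of the whole step, the blind forecast of -18.0 kcal/mol for the reaction energy in electronic energy between the separate, relaxed molecules of the two sides at ωB97M-V/def2-TZVP//B3LYP-D3(BJ)/def2-SVP in the gas phase came out 30.9 kcal/mol too high.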